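Do the two hydrogens cross from one molecule to the other as a pair, or does one go while the other waits? The step as drawn: `C[C:4]1=[CH:2][CH:6]=[C:10](C(F)(F)F)[CH2:12][CH2:9]1.O=C1OC(=O)[CH:3]=[CH:5]1>>C[c:4]1[cH:2][cH:6][c:10](C(F)(F)F)[cH:12][cH:9]1.O=C1OC(=O)[CH2:3][CH2:5]1`. As drawn, from left to right, this step is a transfer of two hydrogens from a dihydroarene to an alkene, drawn as one step. Partner A is `C[C:4]1=[CH:2][CH:6]=[C:10](C(F)(F)F)[CH2:12][CH2:9]1`, which bears C2, C4, C6, H9, H12, C9, C10 and C12, and partner B is `O=C1[CH:5]=[CH:3]C(=O)O1`, which bears C3 and C5.

Start with the structures. Partner A is a six-membered ring carrying a methyl group and a trifluoromethyl group. Its two saturated ring carbons, C9 and C12, are neighbours. C9 is joined to C4, which bears the methyl group, and C12 is joined to C10, which bears the trifluoromethyl group. Partner B is a five-membered ring with two carbonyl groups, and C3 and C5 each stand next to a carbonyl carbon.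

Two bonds break, H12-C12 and C9-H9, and two form, H12-C5 and H9-C3. C5-C3 drops to a single bond, and partner A ends as a benzene ring.

How long are these four bonds at the saddle point? The optimised structure has lengths of 1.44 Å for H12-C5 and 1.51 Å for H9-C3 and 1.32 Å for H12-C12 and 1.28 Å for C9-H9 at the transition state.

Progress needs a yardstick: the bond orders are of Wiberg's kind, in the IAO basis, at B3LYP-D3(BJ)/def2-SVP. Does the path come apart into separate events? The path runs in one stage. On the side of partner A, along the path H12-C12 and C9-H9 change together, and on the side of partner B, along the path H12-C5 and H9-C3 change together. How far has each bond come at the saddle point? At the transition state, H12-C12 and C9-H9 are about equally far along, and C9-H9 and H9-C3 are about equally far along at the transition state. On average the four forming and breaking bonds stand at 41% of their change in bond order at the transition state. The whole transfer has a synchronicity of 0.96 at the transition state, and the transition state is central.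

How high is the climb to that point? Unless something else is named, an energy here is an enthalpy at ωB97M-V/def2-TZVP on geometries from B3LYP-D3(BJ)/def2-SVP in the gas phase and a barrier is counted from the separated molecules. The calculation gives a barrier of 25.2 kcal/mol at ωB97M-V/def2-TZVP//B3LYP-D3(BJ)/def2-SVP in the gas phase, in enthalpy, above the separated molecules.

What does it cost to bend each partner into that shape? The electronic distortion energy of partner A at B3LYP-D3(BJ)/def2-SVP in the gas phase, 33.7 kcal/mol, is larger than that of partner B, 11.7 kcal/mol. The bent partners meet with an electronic interaction energy of -28.4 kcal/mol between the two distorted partners at the transition state at B3LYP-D3(BJ)/def2-SVP in the gas phase.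

Which partner gives electrons to the other, judged by the frontier orbitals? The gap from the HOMO of partner B to the LUMO of partner A at B3LYP-D3(BJ)/def2-SVP, 6.9 eV, is larger than the gap from the HOMO of partner A to the LUMO of partner B at B3LYP-D3(BJ)/def2-SVP, 2.9 eV.

Where does the step end, once the benzene ring stands and C3 and C5 each carry their new hydrogen? The step closes with a reaction energy of -33.8 kcal/mol at ωB97M-V/def2-TZVP//B3LYP-D3(BJ)/def2-SVP in the gas phase, in enthalpy, between the separate, relaxed molecules of the two sides.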